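The reaction as drawn is `c1cc2c(cccc2cc1)-c1nc(CN2CCC(C(NCCCN3C[C@@H](C)C[C@@H:5](C)C3)=O)CC2)c(o1)C.C1(=O)c2ccccc2C([N:8]1[O:4])=O>>c1c2c(ccc1)cccc2-c1oc(C)c(n1)CN1CCC(CC1)C(=O)NCCCN1C[C@@H](C)C[C:5](C)C1.C1(=O)c2ccccc2C([N:8]1[OH:4])=O`. On the left stand two molecules. The substrate ends in a six-membered ring that holds one nitrogen and two carbons bearing methyl groups. One of those two carbons is C5, which carries a methyl group, two ring carbons and H5. The phthalimide oxyl has a five-membered ring fused to a benzene ring, and that five-membered ring holds two carbonyl groups. Between those carbonyl groups lies N8, which bears O4. On the right, C5 has lost H5 and O4 carries it. The C5-H5 bond breaks and the H5-O4 bond forms.

The reaction is a hydrogen atom transfer to the phthalimide N-oxyl radical.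

The forecaster was given the drawings, the bonds that change, the method and what was asked, but no number. The forecaster reasoned that the ring nitrogen stood one carbon away from C5 and would give the developing radical no real stabilization. It reasoned that any inductive pull from that nitrogen would slightly disfavor an electrophilic abstractor. The site was expected to behave as an ordinary tertiary alkane position. The forecaster thought the new oxygen-hydrogen bond would be weaker than the carbon-hydrogen bond given up, since the oxyl radical was stabilized. It expected the step to cost energy and the transition state to lie somewhat late. It expected H5 to stand a little closer to O4 than to C5, with C5-H5 stretched. The forecaster argued that the shorter covalent radius of oxygen would also make H5-O4 come out shorter than C5-H5. The forecaster reasoned that polar effects would lower the barrier. It reasoned that the energy cost of the step would raise it.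

Consider first the bond that breaks. The calculation shows C5-H5 at 1.10 Å at the reactant end of the path, and the saddle point shows a C5-H5 separation of 1.32 Å at the saddle point. The forecast of 1.32 Å for C5-H5 turned out right to the printed digit.

On the oxygen side, the optimised structures show an H5-O4 separation of 1.23 Å at the saddle, set against H5-O4 measuring 0.99 Å at the product end of the path. The blind forecast of 1.20 Å for H5-O4 at the saddle point came out 0.03 Å too short.

At the nitrogen of the radical, the computed geometries give N8-O4 at 1.25 Å at the start of the path, N8-O4 measuring 1.33 Å in the transition state and N8-O4 measuring 1.36 Å at the path's product end.

The energies come next. The zero is the complex of both partners, with gas-phase electronic energy. The source of both geometries and energies is a neural network potential, OrbMol v2. The potential was trained to match ωB97M-V with def2-TZVPD. Every electronic energy carries a correction from a small network trained on similar steps at the potential's target DFT level. For the step as drawn, the calculation reports a 13.7 kcal/mol reaction energy from start to end of the path, the products staying together as one complex. The saddle point presents a barrier of 22.0 kcal/mol. The blind guess of 15.0 kcal/mol for the barrier was 7.0 kcal/mol too low. The barrier is counted from one conformer and arrangement of the partners, and a lower one is not ruled out. Zero-point energy is not part of the electronic energies, while a hydrogen moves in this step. A hydrogen bond that is not drawn joins a hydrogen on nitrogen that stays on its atom to a carbonyl oxygen (two bonds from N8) at the transition state and at the end.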